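`C/[N:5]=[C:8](C)/[CH:3]=[C:6](/F)[CH3:2]`

How does the barrier of this hydrogen shift respond when the group on C6 is changed from fluoro to methoxycarbonyl?

Let us begin with the drawing, which already tells us a good deal. The fluoro member reacts like this: `C/[N:5]=[C:8](C)/[CH:3]=[C:6](/F)[CH3:2]>>C[NH:5]/[C:8](C)=[CH:3]\[C:6](F)=[CH2:2]`. The methoxycarbonyl member starts from `C/[N:5]=[C:8](C)/[CH:3]=[C:6](\[CH3:2])C(=O)OC`, and it has the same chain with a different group on C6. Follow the chain along: C2 is a methyl carbon holding H2, and it is bonded directly to C6. C6 is double-bonded to C3, C3 is joined to C8, and C8 is double-bonded to N5. H2-C2 breaks and H2-N5 forms in the same step. In the drawn product, C2-C6 rises to a double bond and C3-C8 rises to a double bond, while C6-C3 drops to a single bond and C8-N5 drops to a single bond. The varied group therefore sits on C6, right beside the carbon that gives up H2.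

Now comes what one would expect from the structures. The forecaster reasoned that H2 would move with proton-like character and leave negative charge on C2 and C6, but it was mistaken about C6, since conjugation spreads such a charge over C2, C3 and N5. From that mistaken premise it reasoned that the methoxycarbonyl group should conjugate with that charge throughout the shift, which a group on C6 cannot do. On the same premise, the forecaster thought that the fluoro group would help only inductively and that its lone pairs would repel the charge. The forecaster concluded that the methoxycarbonyl member would have the lower barrier, and it expected a clear gap between the two.

The setting, unless another is named: electronic energy, ωB97M-V/def2-TZVP//B3LYP-D3(BJ)/def2-SVP, the gas phase, with a barrier measured from the reactant at its lowest located minimum. On the order of the two members: the blind forecast that the methoxycarbonyl member would have the lower barrier does not hold: the barrier in electronic energy above the reactant at its lowest located minimum at ωB97M-V/def2-TZVP//B3LYP-D3(BJ)/def2-SVP in the gas phase for the fluoro member, 25.8 kcal/mol, is lower than that for the methoxycarbonyl member, 27.8 kcal/mol. The blind forecast of 3.0 kcal/mol for the gap by which the methoxycarbonyl member would lie below the other, both barriers taken in electronic energy above the reactant at its lowest located minimum at ωB97M-V/def2-TZVP//B3LYP-D3(BJ)/def2-SVP in the gas phase, came out 5.0 kcal/mol too large. Stated as one difference between the members, the barrier in electronic energy above the reactant at its lowest located minimum at ωB97M-V/def2-TZVP//B3LYP-D3(BJ)/def2-SVP in the gas phase of the fluoro member lies 2.0 kcal/mol below that of the methoxycarbonyl member.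

Next we can look inside each transition state. The bond orders are of Wiberg's kind, in the IAO basis, at B3LYP-D3(BJ)/def2-SVP. C2 is bonded to C6, and the pair to ask about is H2-C2 and H2-N5. At the transition state of the methoxycarbonyl member, H2-C2 and H2-N5 are about equally far along. Setting the two members side by side, the two members are about the same in the mean share of their change in bond order that the two forming and breaking bonds have made, the share of its change in bond order that H2-N5 has made, the share of its change in bond order that H2-C2 has made and the synchronicity, all at the transition state. Along the path, the transition state is central in both members.

Where does the step end? The reaction energy in electronic energy between the reactant and the product, each at its lowest located minimum at ωB97M-V/def2-TZVP//B3LYP-D3(BJ)/def2-SVP in the gas phase for the fluoro member, 1.7 kcal/mol, is lower than that for the methoxycarbonyl member, 3.3 kcal/mol. Finally, look at the two barriers again: the barrier in electronic energy above the reactant at its lowest located minimum at B3LYP-D3(BJ)/def2-SVP in the gas phase for the fluoro member, 22.3 kcal/mol, is lower than that for the methoxycarbonyl member, 23.7 kcal/mol.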